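How far have the two new bonds come by the time this step reaches its saddle point? I start from the drawing: `C[C:7]#[N+:2][O-:6].C/[CH:1]=[N:4]/c1ccccc1>>C[C:7]1=[N:2][O:6][C@H:1](C)[N:4]1c1ccccc1`. As drawn, from left to right, this step is a 1,3-dipolar cycloaddition of a nitrile oxide to an imine. Partner A is `C[C:7]#[N+:2][O-:6]`, which bears N2, O6 and C7, and partner B is `C/[CH:1]=[N:4]/c1ccccc1`, which bears C1 and N4.

I read the atoms one by one. C7 carries a methyl group and is triple-bonded to N2, and N2 carries O6. C1 carries a methyl group and a hydrogen. N4 carries a phenyl group and is double-bonded to C1. Two bonds form: C7-N4 and O6-C1. Nothing is drawn as breaking. C7-N2 is drawn triple on the left and double on the right. N4-C1 drops to a single bond. N2-O6 is drawn single on both sides. The product is a ring of five atoms.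

That leaves my questions. Do the two new bonds grow at once? Which one has come further? Which partner gives electrons? What does it cost to bend each partner into shape?

I go to the transition state now, where the five reacting atoms form a ring. The optimised structure has 2.01 Å for C7-N4 and 2.34 Å for O6-C1 at the transition state. Beside those I set a C7-N4 distance of 1.39 Å at the product end of the path and an O6-C1 distance of 1.42 Å.

Distances alone leave me short of a measure of progress, so I turn to bond orders. The bond orders are of Wiberg's kind, in the IAO basis and the charges are IAO charges, at B3LYP-D3(BJ)/def2-SVP. The bond order of O6-C1 at the transition state, 0.20, is smaller than that of C7-N4, 0.34. C7-N4 has covered 31% of the way to its product bond order at the transition state, and O6-C1 has covered 21% of the way to its product bond order. On average the two forming bonds stand at 26% of their change in bond order.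

What about the bonds already drawn? I read C7-N2 with a bond order of 2.10, N4-C1 with a bond order of 1.63 and N2-O6 with a bond order of 1.32. The saddle point is early.

Now the electrons. Between the frontier orbitals, the gap from the HOMO of partner A to the LUMO of partner B at B3LYP-D3(BJ)/def2-SVP, 5.9 eV, is smaller than the gap from the HOMO of partner B to the LUMO of partner A at B3LYP-D3(BJ)/def2-SVP, 7.0 eV.

Next I need energies. What follows is electronic energy at ωB97M-V/def2-TZVP on geometries from B3LYP-D3(BJ)/def2-SVP in the gas phase wherever nothing else is named, with each barrier counted from the complex of the two partners. How high is the barrier? The calculation gives a barrier in electronic energy above the complex of the two partners at ωB97M-V/def2-TZVP//B3LYP-D3(BJ)/def2-SVP in the gas phase that comes to 17.0 kcal/mol.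

What does the bending cost? The electronic distortion energy of partner B at B3LYP-D3(BJ)/def2-SVP in the gas phase, 2.2 kcal/mol, is smaller than that of partner A, 23.1 kcal/mol. The 23.1 kcal/mol of electronic energy to distort partner A, the 2.2 kcal/mol of electronic energy to distort partner B and the electronic interaction energy of -19.8 kcal/mol between them add up to the barrier of 5.5 kcal/mol in electronic energy above the separated molecules at B3LYP-D3(BJ)/def2-SVP in the gas phase.

Where does the step end? It ends with a reaction energy of -36.4 kcal/mol in electronic energy between the minima at the two ends of the path at ωB97M-V/def2-TZVP//B3LYP-D3(BJ)/def2-SVP in the gas phase.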